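What happens when these two small molecules meet, and how high is the barrier? Take it slowly, and start with what sits on each reacting atom in `[CH2:8]=[S+:7][O-:4].C/[CH:6]=[CH:5]\C=O>>C[C@H:6]1[O:4][S:7][CH2:8][C@H:5]1C=O`. The left-hand partner is a chain of three heavy atoms. C8 is a methylene end, with two hydrogens and a double bond to S7. S7 bears a formal positive charge and a single bond to O4, and O4 bears a formal negative charge and has no other neighbour. So C8 and O4 are the two ends of the chain, with sulfur in the middle. The second partner has a carbon-carbon double bond between C5 and C6. C6 bears a methyl group and one hydrogen; C5 bears one hydrogen and the aldehyde group. As drawn, those two groups stand on the same side of the double bond.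

Now go to the right-hand side and walk around the new ring: C5, C6, O4, S7, C8, and back to C5. That is a ring of five atoms, and you can read its bonds off directly. C8 is now bonded to C5, the carbon with the aldehyde group, and O4 is now bonded to C6, the carbon with the methyl group. So the two ends of the chain have added across the double bond, and two bonds form in the same step. Nothing leaves: every atom of both partners is found in the product. The methyl group and the aldehyde group stay on C6 and C5, now outside the ring, and the aldehyde group is drawn alike on both sides. Sulfur stays between C8 and O4, and the formal charges of the left-hand partner are gone from the drawn product. The transition state of this step is endo, with the aldehyde's carbonyl group s-cis to the C5-C6 double bond, and at it the reacting atoms form a ring of five atoms.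

Each number in a solvent rests on single points at the gas-phase geometries, in electronic energy at B3LYP-D3(BJ)/def2-SVP, and is set against the gas phase; the barrier is counted from the complex of the two partners; up to 0.5 kcal/mol counts as about the same. In the calculation, this step has a barrier of 12.9 kcal/mol in the gas phase. In the conductor-like model acetonitrile leaves the barrier unchanged to the tenth of a kcal/mol and toluene leaves it unchanged to the tenth of a kcal/mol: both count as about the same as in the gas phase. In SMD acetonitrile lowers the barrier by 0.7 kcal/mol and toluene lowers it by 0.5 kcal/mol: the second counts as about the same as in the gas phase. The two continuum models part most for acetonitrile: SMD gives a barrier 0.7 kcal/mol lower than the conductor-like model. By charge is meant the IAO charge. The labelled atoms are the methylene carbon C8, the sulfur S7 and the oxygen O4 of the left-hand partner and the alkene carbons C5 and C6 of the second partner; at them C8-C5 forms, O4-C6 forms, C8-S7 drops to a single bond and C5-C6 drops to a single bond. At the transition state the labelled atoms bear 0.46 e less charge, signs aside, than at the reactant end of the path. Take 100 steps computed alike whose labelled atoms bear over 0.10 e less charge, signs aside, at the transition state: acetonitrile in the conductor-like model lowers the barrier in 31 of them, leaves it about the same in 35 and raises it in 34; this step is among the 35 with about the same barrier; in SMD acetonitrile lowers this step's barrier. The def2-SVP basis is too small for the bonds of oxidised sulfur. B3LYP-D3(BJ)/def2-SVP puts this step's gas-phase barrier too low: on the same geometries ωB97M-V/def2-TZVP gives 20.5 kcal/mol.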